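`FC(F)(F)[C:9](=[CH2:4])/[CH:8]=[C:6](/C(F)(F)F)[CH3:2]`

A trifluoromethyl group sits on C6 and another on C9, with C8 between these two carbons; C6 also bears the methyl carbon C2, and C9 bears the methylene carbon C4. The reaction as drawn is `FC(F)(F)[C:9](=[CH2:4])/[CH:8]=[C:6](/C(F)(F)F)[CH3:2]>>FC(F)(F)/[C:9]([CH3:4])=[CH:8]/[C:6](C(F)(F)F)=[CH2:2]`. What has to change? The H2-C2 bond breaks and the H2-C4 bond forms. Along the carbon chain, C9-C4 and C6-C8 each drop to a single bond, while C2-C6 and C8-C9 each rise to a double bond.

The step drawn here, read from left to right, is a [1,5]-sigmatropic hydrogen shift. The molecules on the two sides of this step are the same, though atoms have changed places: the step is degenerate.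

How high would the climb be, judged from the structures alone? The forecaster reasoned from the unsubstituted parent shift as a demanding pericyclic step. It thought the trifluoromethyl groups would stay out of the bond changes and would do little for the cyclic transition state. It argued that these groups would make the folded reacting form less comfortable than the lowest minimum, and that this would add a little to the barrier. The forecaster reasoned that the shift would only swap the methyl end and the methylene end, and that the reaction energy should be flat.

What has to be agreed before any number can mean anything? Unless something else is named, barriers are counted from the reactant at its lowest located minimum and given in electronic energy, in the gas phase, at ωB97M-V/def2-TZVP//B3LYP-D3(BJ)/def2-SVP. The calculation finds a barrier that comes to 39.1 kcal/mol above the reactant at its lowest located minimum, in electronic energy at ωB97M-V/def2-TZVP//B3LYP-D3(BJ)/def2-SVP in the gas phase. As to the height of the climb, the blind forecast of 35.0 kcal/mol for the barrier in electronic energy above the reactant at its lowest located minimum at ωB97M-V/def2-TZVP//B3LYP-D3(BJ)/def2-SVP in the gas phase was 4.1 kcal/mol too low.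

Is that the one figure to quote, though? A sceptic asks what happens once the vibrations enter the count. Next comes a barrier that comes to 36.3 kcal/mol above the reactant at its lowest located minimum, in electronic energy with zero-point energy at ωB97M-V/def2-TZVP//B3LYP-D3(BJ)/def2-SVP in the gas phase. Then comes a barrier that comes to 35.7 kcal/mol above the reactant at its lowest located minimum, in enthalpy at ωB97M-V/def2-TZVP//B3LYP-D3(BJ)/def2-SVP in the gas phase.

The free energy of activation is the free-energy difference between the saddle point and the reactant, the quantity that enters the rate of a step. For this shift there stands a barrier that comes to 36.7 kcal/mol above the reactant at its lowest located minimum, in free energy (harmonic, 1 atm) at ωB97M-V/def2-TZVP//B3LYP-D3(BJ)/def2-SVP in the gas phase. What of the low modes, whose treatment is a choice of the modeller? Their handling after Grimme brings a barrier that comes to 36.8 kcal/mol above the reactant at its lowest located minimum, in free energy (low modes after Grimme, 1 atm) at ωB97M-V/def2-TZVP//B3LYP-D3(BJ)/def2-SVP in the gas phase. The standard state is a choice as well, so it needs asking about too. With the harmonic treatment the calculation has a barrier that comes to 36.7 kcal/mol above the reactant at its lowest located minimum, in free energy (harmonic, 1 M) at ωB97M-V/def2-TZVP//B3LYP-D3(BJ)/def2-SVP in the gas phase. Beside it stands a barrier that comes to 36.8 kcal/mol above the reactant at its lowest located minimum, in free energy (low modes after Grimme, 1 M) at ωB97M-V/def2-TZVP//B3LYP-D3(BJ)/def2-SVP in the gas phase.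

From where is the count made? Every figure so far starts at the reactant at its lowest located minimum. The minimum at the reactant end of the path is a starting point of its own, and from it the calculation has a barrier that comes to 39.1 kcal/mol above the minimum at the reactant end of the path, in electronic energy at ωB97M-V/def2-TZVP//B3LYP-D3(BJ)/def2-SVP in the gas phase.

Where does the step lead? The path ends with a 0.1 kcal/mol reaction energy between the minima at the two ends of the path, in electronic energy at ωB97M-V/def2-TZVP//B3LYP-D3(BJ)/def2-SVP in the gas phase. The step shows a 0.1 kcal/mol reaction energy between the reactant and the product, each at its lowest located minimum, in electronic energy at ωB97M-V/def2-TZVP//B3LYP-D3(BJ)/def2-SVP in the gas phase. There is also a 0.0 kcal/mol reaction energy between the minima at the two ends of the path, in electronic energy at B3LYP-D3(BJ)/def2-SVP in the gas phase. The blind forecast of 0.0 kcal/mol for the reaction energy in electronic energy between the reactant and the product, each at its lowest located minimum at ωB97M-V/def2-TZVP//B3LYP-D3(BJ)/def2-SVP in the gas phase was 0.1 kcal/mol too low, which counts as a hit.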